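Student: How can I put a number on the barrier of this ring closure before anything has been computed for it?

Tutor: Start with the molecule itself. The reactant is `N[c:1]1[cH:4][c:2](N)[nH][c:3]1N`, a five-membered ring of four carbons and one nitrogen, with amino groups on C1, C2 and C3 and a lone hydrogen on C4. C2 and C3 are the two carbons beside the ring nitrogen, one on either side of it, and in the reactant they are not bonded to one another. Now look at the product, `N[C:1]1=[CH:4][C@:2]2(N)N[C@:3]12N`. There C3-C2 forms, so the nitrogen, C2 and C3 make up a three-membered ring, and C1, C4, C2 and C3 make up a four-membered ring joined to it along the new bond. Only one bond is made and nothing is broken. In the product drawing C1 and C4 carry the one remaining double bond, while C2 and C3 have become saturated carbons that hold an amino group apiece.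

Where does one look for a number, then? To reactions whose bonds change in the same way.

The members of the class share this much: C3-C2 forms, and C3-C1 and C1-C4 and C2-C4 change their bond order, from one reactant molecule, in the RGD1 data set, computed anew at B3LYP-D3(BJ)/def2-SVP. Nothing else is shared by rule. The numbers of the class are counted over the 37 reactions of this class from the RGD1 data set that we have computed anew, each with a path of our own that joins its two ends.

Before the energies, a word on what they mean: what follows is electronic energy at ωB97M-V/def2-TZVP on geometries from B3LYP-D3(BJ)/def2-SVP in the gas phase wherever nothing else is named, with each barrier counted from the minimum at the reactant end of the path. How high do these related barriers lie? The calculations yield a median barrier of the class of 84.2 kcal/mol in electronic energy above the minimum at the reactant end of the path. That median is the anchor; it is not this reaction's barrier. The spread around it runs from a 10th-percentile barrier of the class of 80.1 kcal/mol to a 90th-percentile barrier of the class of 96.4 kcal/mol. How costly are the products? The collection shows a median reaction energy of the class of 66.3 kcal/mol in electronic energy.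

Now to our own triamino compound. How did the forecast fare? Here the class card's estimate of 84.4 kcal/mol for the barrier in electronic energy above the minimum at the reactant end of the path at ωB97M-V/def2-TZVP//B3LYP-D3(BJ)/def2-SVP in the gas phase, made without this reaction, came out 6.0 kcal/mol too high. How good is such a forecast over the whole collection? The count returns a mean absolute error of 6.6 kcal/mol for the card's own estimate of the barrier in electronic energy (the median of the other members), each member left out in turn.

What does the reaction's own path show? For the climb, the calculation finds a barrier of 78.4 kcal/mol in electronic energy above the minimum at the reactant end of the path at ωB97M-V/def2-TZVP//B3LYP-D3(BJ)/def2-SVP in the gas phase. For the bicyclic product against the starting ring, it has a reaction energy of 64.6 kcal/mol in electronic energy between the minima at the two ends of the path at ωB97M-V/def2-TZVP//B3LYP-D3(BJ)/def2-SVP in the gas phase. As for where the saddle point lies along the way, this is a central transition state.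

Last, the geometry. How close have the two carbons come when the top is reached? Among the related saddle points the range goes from a 10th-percentile C3-C2 length of 1.85 Å at the transition states of the class to a 90th-percentile C3-C2 length of 1.94 Å. For our compound, the class card's estimate of 1.89 Å for C3-C2 at the transition state, made without this reaction, came out 0.04 Å too long. The optimised saddle point itself has a C3-C2 distance of 1.85 Å at the transition state.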